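Look at the two molecules as drawn and the groups come into view straight away: a chlorine stands directly on one ketene carbon, and a trifluoromethyl group directly on the aldehyde carbon of the other molecule: `O=[C:9]=[CH:2]Cl.FC(F)(F)[CH:6]=[O:1]>>O=[C:9]1[C@H:2](Cl)[C@@H:6](C(F)(F)F)[O:1]1`. The step drawn here, read from left to right, is a [2+2] cycloaddition of a ketene with a carbonyl compound to a beta-lactone.

The left-hand molecule is chloroketene. Its chain runs from the unlabelled oxygen through C9 to C2: C9 is the central carbon, carries no hydrogen, and is double-bonded to that oxygen on one side and to C2 on the other. C2 carries the chlorine and one hydrogen. The right-hand molecule is trifluoroacetaldehyde. Its carbonyl carbon C6 carries one hydrogen and the trifluoromethyl group, and its double bond runs to the carbonyl oxygen O1.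

Two bonds form between the molecules. C2-C6 forms, joining the chlorine-bearing carbon to the aldehyde carbon. C9-O1 forms, joining the central ketene carbon to the aldehyde oxygen. Within the ketene, C2-C9 drops to a single bond; within the aldehyde, C6-O1 drops to a single bond. The double bond from C9 to the unlabelled oxygen is drawn on both sides of the arrow, and nothing leaves: every atom of both molecules ends up in one product.

The product, `O=[C:9]1[O:1][C@H:6](C(F)(F)F)[C@H:2]1Cl`, has a new four-membered ring of three carbons and one oxygen. C9 is now a ring carbonyl carbon bonded to O1, C2 holds the chlorine and a hydrogen, and C6 holds the trifluoromethyl group and a hydrogen, with C2 and C6 each drawn as a stereocentre of specified configuration.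

Gas phase, electronic energies, barriers from the separated molecules; the geometries come from B3LYP-D3(BJ)/def2-SVP. This step's barrier reads 17.3 kcal/mol at M06-2X/def2-TZVP and 16.1 kcal/mol at ωB97M-V/def2-TZVP, a move by -1.2 kcal/mol. Its class, 357 steps computed alike, has a median of -0.9 kcal/mol for that change, with eight of ten from -1.3 kcal/mol to 0.0 kcal/mol: this step lies inside that span. In eight of ten or more of these steps the class's median, added to the barrier at M06-2X/def2-TZVP, gave the barrier at ωB97M-V/def2-TZVP to within 0.9 kcal/mol: on a next step of the class computed alike allow for that much. For this step too the sum came within the allowance: 16.4 kcal/mol, 0.3 kcal/mol from its barrier at ωB97M-V/def2-TZVP.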